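Student: What changes in this diazirine when it gives off dinitrogen, and what can I say about its barrier?

Tutor: Start with the groups on the reacting atoms in the reaction as drawn, `COC(=O)CC[C@@:6]1([N:8](C)C)[N:5]=[N:1]1>>COC(=O)CC[C:6][N:8](C)C.[N:5]#[N:1]`. The carbon C6 carries a dimethylamino group, attached through N8, and a chain of two methylene groups that ends in a methyl ester. C6 carries no hydrogen, and the two nitrogens N5 and N1 carry no substituent at all. As drawn, from left to right, this step is a loss of dinitrogen from a diazirine to a carbene. The reactant holds a three-membered ring of one carbon and two nitrogens, with a double bond between the nitrogens. Two bonds break: C6-N5 and C6-N1. N5 and N1 leave as one molecule, dinitrogen, drawn with a triple bond between them. In the other product C6 is bonded to N8 and to the neighbouring methylene carbon alone, and this two-coordinate atom is the carbene carbon. The ester group stands two methylene groups away from it.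

The level is B3LYP-D3(BJ)/def2-SVP throughout, and the kind of energy is electronic; the structures are the gas-phase ones throughout, and a solvent model is laid on them in single-point calculations; as its zero a barrier has the reactant at its lowest located minimum. In a conductor-like polarizable continuum model of acetonitrile this step's barrier is 19.3 kcal/mol; in the SMD (solvation model based on density) continuum model of acetonitrile it is 18.7 kcal/mol, a shift of -0.6 kcal/mol with the change of model. Among the steps counted for the class, 105 in all, the median shift of the barrier is +0.6 kcal/mol; eight of ten lie between +0.1 kcal/mol and +1.0 kcal/mol; this step belongs to those counted and lies below that span. Turning to a further step of this class, the barrier in the conductor-like model of acetonitrile plus 0.6 kcal/mol serves as the estimate of the one in the SMD model of acetonitrile, plus or minus 0.5 kcal/mol, the farthest that the span runs from its median; what the margin covers is the shift's spread among the counted steps, not a model's error; more than half of the median shift is margin here (0.5 kcal/mol of 0.6 kcal/mol): the direction carries to a further step, the size much less so. On the present step 19.3 kcal/mol plus 0.6 kcal/mol comes out at 19.9 kcal/mol, beside 18.7 kcal/mol computed in the SMD model of acetonitrile, a distance of 1.2 kcal/mol, outside the margin; the barrier in the conductor-like model of acetonitrile, left as it is, lies 0.6 kcal/mol from the value computed in the SMD model of acetonitrile: nearer than the rule's estimate.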